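The ethoxycarbonyl member is drawn as `CCOC(=O)/[C:11]([CH:3]=[CH2:1])=[CH:10]/[CH:9]=[CH:4]\[CH3:7]>>CCOC(=O)[C:11](=[CH:3]/[CH3:1])/[CH:10]=[CH:9]\[CH:4]=[CH2:7]`, the 4-fluorophenyl member as `Fc1ccc(/[C:11]([CH:3]=[CH2:1])=[CH:10]/[CH:9]=[CH:4]\[CH3:7])cc1>>Fc1ccc([C:11](=[CH:3]/[CH3:1])/[CH:10]=[CH:9]\[CH:4]=[CH2:7])cc1`. Read from left to right, both reactions drawn here are of one class: each is a [1,7]-sigmatropic hydrogen shift.

Both reactants share one skeleton: an open chain of seven carbons, running C1, C3, C11, C10, C9, C4, C7. Three conjugated double bonds lie along it, and the chain ends in a methylene group at C1 and a methyl group at C7. H7 is one of the hydrogens of that methyl group. In both members the H7-C7 bond breaks and the H7-C1 bond forms, carrying H7 from one end of the chain to the other. The double bonds shift along the chain: C3-C1, C10-C11 and C4-C9 each drop to a single bond, while C11-C3, C9-C10 and C7-C4 each rise to a double bond. The one group that is changed stands on C11: an ethyl ester joined through its carbonyl carbon in the ethoxycarbonyl member, a 4-fluorophenyl ring joined through a ring carbon in the 4-fluorophenyl member. C11 belongs to neither the bond that forms nor the bond that breaks; C3 lies between it and C1, and C10, C9 and C4 lie between it and C7. Each product is again an open-chain conjugated triene, an isomer of its reactant, with a methyl group at C1, a methylene end at C7 and the group still on C11.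

Either member's barrier starts from the reactant at its lowest located minimum; both levels use one set of geometries, optimised at B3LYP-D3(BJ)/def2-SVP; gaps of 1.0 kcal/mol or less are left uncalled; electronic energy and the gas phase apply to every barrier here. At B3LYP/def2-SVP the calculation gives 23.0 kcal/mol for the ethoxycarbonyl member and 23.8 kcal/mol for the 4-fluorophenyl member; with 0.8 kcal/mol between the two, the barriers are too close to call. For the ethoxycarbonyl member the barrier at B3LYP-D3(BJ)/def2-SVP is 20.7 kcal/mol, for the 4-fluorophenyl member it is 21.8 kcal/mol, a gap of 1.1 kcal/mol with the ethoxycarbonyl member as the lower. Set against B3LYP/def2-SVP, B3LYP-D3(BJ)/def2-SVP moves the ethoxycarbonyl member's barrier by -2.3 kcal/mol and the 4-fluorophenyl member's by -2.0 kcal/mol: the gap (the 4-fluorophenyl member's barrier less the ethoxycarbonyl member's) goes from +0.8 kcal/mol to +1.1 kcal/mol and so moves by 0.3 kcal/mol. Over 164 counted pairs, made of 66 reactions of this class, the median size of a barrier's move is 2.3 kcal/mol, that of a gap's move 0.3 kcal/mol; 0.5 kcal/mol or less is the move of eight gaps in ten; among the 94 pairs with a called gap at B3LYP/def2-SVP the order is the same at B3LYP-D3(BJ)/def2-SVP for 88, the other way round for 1 and too close to call for 5; this pair is one of those counted. As for a further pair of this class, the estimate of the gap at B3LYP-D3(BJ)/def2-SVP is the gap at B3LYP/def2-SVP, to within 0.5 kcal/mol in eight cases of ten; a barrier by itself moves by 2.3 kcal/mol in the median, at least twice as far as a gap (0.3 kcal/mol); the 0.5 kcal/mol comes from the spread of the gaps' moves and says nothing of the error of either level. This pair's gap moves by 0.3 kcal/mol, within the allowance of 0.5 kcal/mol; the order of the two is too close to call at B3LYP/def2-SVP and called at B3LYP-D3(BJ)/def2-SVP, with the ethoxycarbonyl member the lower.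

How often such an estimate holds was counted on some computed cases of the class; for further cases it may hold less often.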